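In the reaction `Cc1cnc(N(C[CH:5]=[CH2:7])C(=O)NC2=NC(=O)CN2C)[c:9]c1>>Cc1cnc2[c:9](c1)[CH2:7][CH:5]CN2C(=O)NC1=NC(=O)CN1C`, the pyridine ring on the left carries a methyl group, and its C9 bears the unpaired electron. C9 stands next to the ring carbon that holds the urea nitrogen. That nitrogen also carries an allyl group, in which the inner carbon C5 and the terminal carbon C7 share the double bond. What happens here is a closure of a six-membered ring by an aryl radical on an allyl group. The bond C7-C9 forms, and C7-C5 becomes a single bond. In the product the unpaired electron sits on C5, inside the new ring.

From the structures one would expect a very reactive radical at C9. The forecaster reasoned that the new bond should make the step strongly exothermic. It reasoned that the transition state should therefore be early, with a long forming bond. The forecaster expected the short tether to add a cost in bringing C7 toward the orbital at C9. The urea group on the nitrogen would demand some reorganisation of the allyl arm. Freezing the rotors of that arm should add an entropic penalty to the free energy barrier.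

The alkene of the reactant has C7-C5 of length 1.32 Å at the reactant end of the path. How far apart do the two reacting carbons stand at the transition state? The optimised structure there has a C7-C9 length of 2.29 Å at the transition state, with C7-C5 measuring 1.35 Å at the transition state. The forecast of 2.30 Å for C7-C9 is 0.01 Å longer than the calculated value. The product has C7-C9 measuring 1.50 Å at the path's end, with C7-C5 at 1.48 Å at the product end.

How high is the climb to the saddle point? Behind both geometries and energies stands the neural network potential OrbMol v2. Barriers count from the minimum at the start of the path, in gas-phase free energy (Grimme's treatment of low modes, at 298 K and 1 atm). The ring closure faces a 7.7 kcal/mol barrier. The blind forecast of 9.0 kcal/mol for the barrier lies 1.3 kcal/mol over the calculated value. The step closes with a reaction energy that comes to -36.5 kcal/mol from one end of the path to the other. The path began from a single starting conformer. The potential approximates ωB97M-V with def2-TZVPD.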